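Student: In `[H]/N=[C:7]([C:3](C)=O)/[CH:9]=[N:8]/N>>C[C:3](=O)[N:8](N)[CH:9]=[C:7]=N`, which bonds change, and what barrier do two kinds of calculation give for this step, set beside the other steps of its class?

Tutor: In this step, C3-N8 has to be made and C3-C7 has to be broken. The steps of its class are taken from two public data sets and computed anew: those in which the same pattern of bonds between the same elements forms, breaks and changes in order.

Start with the reactant and find its central carbon, C7. C7 carries three things: a double bond to an imine nitrogen that bears one hydrogen, a single bond to the acetyl carbon C3, and a single bond to C9. C3 is a carbonyl carbon, with its oxygen and a methyl group, and its remaining bond runs to C7. C9 bears one hydrogen and is double-bonded to N8. N8 bears an amino group, which makes that end of the molecule a hydrazone. C3 and N8 are unbonded in the reactant, and they stand at the two ends of the chain C3, C7, C9, N8.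

Now take the changes. C3-C7 breaks and C3-N8 forms, and the acetyl group changes its point of attachment from C7 to N8. At the saddle point, the reacting atoms C3, C7, C9 and N8 form a ring of four atoms. C7-C9, drawn single in the reactant, rises to a double bond, and C9-N8, drawn double, drops to a single bond. No hydrogen changes its atom.

The product is `C[C:3](=O)[N:8](N)[CH:9]=[C:7]=N`. N8 now bears the acetyl group beside its amino group, and C7 now has double bonds to both C9 and the imine nitrogen, a ketenimine unit.

Electronic energies in the gas phase, barriers from the minimum at the reactant end of the path; both levels on geometries from B3LYP-D3(BJ)/def2-SVP. This step's barrier reads 56.8 kcal/mol at B3LYP/def2-SVP and 56.4 kcal/mol at B3LYP-D3(BJ)/def2-SVP, a move by -0.4 kcal/mol. The class's own record, 282 steps computed alike: a median move of -0.1 kcal/mol, eight of ten from -0.8 kcal/mol to +0.5 kcal/mol: this step lies inside that span. Between B3LYP/def2-SVP and B3LYP-D3(BJ)/def2-SVP the class's median move is small, -0.1 kcal/mol: on a next step of this class computed alike it is the allowance that counts: 0.7 kcal/mol around the barrier at B3LYP/def2-SVP with the median added, as in eight of ten or more of these steps. For this step too the sum came within the allowance: 56.7 kcal/mol, 0.3 kcal/mol from its barrier at B3LYP-D3(BJ)/def2-SVP; with nothing added the two barriers lie 0.4 kcal/mol apart; this step is one of the 282 steps counted.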